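Which bonds have to be made and broken is read from the reaction as drawn, `CO[C:2](=[CH2:5])[N-:9][N+:6]#[C:1]c1ccccc1>>CO[C:2]1=[N:9][N:6]=[C:1](c2ccccc2)[CH2:5]1`. As drawn, from left to right, this step is a 1,5-electrocyclisation of an N-vinyl nitrile imine.

One bond forms, C1-C5, and no drawn bond breaks outright: the other changes are changes of bond order along the chain that closes. The reactant is an open chain of five atoms, running C5, C2, N9, N6, C1, with a substituent on each carbon except the terminal methylene. C5 is that methylene carbon: it carries two hydrogens and is joined to C2 by a double bond. C2 carries no hydrogen; it bears a methoxy group through its oxygen and is joined to N9 by a single bond. N9 has the formal negative charge and N6 the formal positive charge. N6 is joined to C1 by a triple bond, and C1 bears a phenyl ring as its one further substituent.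

Closing the chain joins the two terminal carbons, C1 and C5. In the same step, C2-C5 drops to a single bond, N9-C2 rises to a double bond, and C1-N6 passes from the triple bond of the reactant to a double bond.

The product is a neutral five-membered ring with two carbon-nitrogen double bonds, and the formal charges of the reactant are gone. C5 is now a ring methylene standing between C1 and C2, C1 keeps the phenyl ring, and C2 keeps the methoxy group.

Counted from the reactant at its lowest located minimum: electronic energies, gas phase, geometries from B3LYP-D3(BJ)/def2-SVP throughout. This step's barrier reads 13.4 kcal/mol at B3LYP-D3(BJ)/def2-SVP and 10.8 kcal/mol at ωB97M-V/def2-TZVP, a move by -2.6 kcal/mol. Eight of ten of the 52 steps of its class computed alike show a move between -4.3 kcal/mol and -2.9 kcal/mol, with a median of -3.2 kcal/mol: this step lies over the upper end of that span. The barrier at B3LYP-D3(BJ)/def2-SVP with the class's median added came within 1.1 kcal/mol of the barrier at ωB97M-V/def2-TZVP in eight of ten or more of these steps: allow for as much on a next step of the class. This step's own sum, 10.2 kcal/mol, misses its barrier at ωB97M-V/def2-TZVP by 0.6 kcal/mol: within the allowance; that allowance is the span's longer side: a step can lie beyond the nearer end of the span and within the allowance; with nothing added the two barriers lie 2.6 kcal/mol apart; this step is itself among the 52 steps counted.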